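`C[C:5](=[CH2:6])[CH2:8][S@@:4](C)=[N:3]C(=O)c1cccc(F)c1`

How do I read this step from its structures, and what margin do I keep when I take its barrier to a further step of the class?

The bonds to name are C6-N3, which has to be made, and C8-S4, which has to be broken, in `C[C:5](=[CH2:6])[CH2:8][S@@:4](C)=[N:3]C(=O)c1cccc(F)c1>>C[C:5]([CH2:6][N:3](C(=O)c1cccc(F)c1)[S:4]C)=[CH2:8]`. The step drawn here, read from left to right, is a [2,3] rearrangement of an allyl sulfilimine to an N-allyl sulfenamide.

Start with the reactant. S4 carries three neighbours: a methyl group, C8 and N3, and the drawing gives it a stereo mark. The link from S4 to N3 is drawn double. N3 has one further neighbour, the carbonyl carbon of a benzoyl group whose fluorine stands meta to that carbonyl. C8 is a methylene joined to C5. C5 bears a methyl group and is drawn double to C6, a terminal methylene.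

Now the product. C6-N3 forms, joining that terminal methylene to the nitrogen, and C8-S4 breaks. C5-C8 rises to a double bond, and C6-C5 drops to a single bond. In the product C8 is the terminal methylene, and C6 is a methylene between C5 and N3. N3 has three neighbours: C6, S4 and the carbonyl carbon. The link from S4 to N3 is drawn single. S4 has two neighbours, N3 and its methyl group, and the product carries no stereo mark.

Each barrier stands above the reactant at its lowest located minimum; every structure stays as optimised in the gas phase; a solvent model changes the energy alone; barriers are told in electronic energy, at B3LYP-D3(BJ)/def2-SVP. This step's barrier is 17.8 kcal/mol in a conductor-like polarizable continuum model of acetonitrile and 17.3 kcal/mol in the SMD (solvation model based on density) continuum model of acetonitrile: a change of -0.5 kcal/mol. Across the 43 steps counted in this class, the median shift of the barrier is -0.7 kcal/mol; eight of ten lie between -0.8 kcal/mol and -0.4 kcal/mol; this step belongs to those counted and lies within that span. With a further step of the class in view, take 0.7 kcal/mol off the value in the conductor-like model of acetonitrile, and the result estimates that step's barrier in the SMD model of acetonitrile; that estimate has a margin of 0.3 kcal/mol, the span's greatest distance from the median; the margin speaks of the shift alone and leaves open whether either model is right. Carried out on this step, the rule gives 17.8 kcal/mol less 0.7 kcal/mol, that is 17.1 kcal/mol; the barrier computed in the SMD model of acetonitrile is 17.3 kcal/mol, a distance of 0.2 kcal/mol, inside the margin; with nothing taken off the gap would be 0.5 kcal/mol. On the same geometries the more reliable ωB97M-V/def2-TZVP puts this step's gas-phase barrier 11.6 kcal/mol higher than B3LYP-D3(BJ)/def2-SVP does.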